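At the reactant end of the path stand two partners, the sulfine `[O-]/[S+]=C/c1ccc(Cl)cc1` and the alkyne `C#CBr`. The step as drawn, with labels on the reacting atoms, is `Clc1ccc(/[CH:3]=[S+:6]/[O-:8])cc1.Br[C:2]#[CH:7]>>Clc1ccc([C@@H:3]2[S:6][O:8][CH:7]=[C:2]2Br)cc1`. As drawn, from left to right, this step is a 1,3-dipolar cycloaddition of a sulfine (a thiocarbonyl oxide) to an alkyne.

In the sulfine, C3 carries one hydrogen and the para-chlorophenyl group and is double-bonded to S6. S6 carries the formal positive charge and is singly bonded to O8, which carries the formal negative charge. The atoms C3, S6 and O8 thus make a chain of three. In the alkyne, C2 carries the bromine and C7 the hydrogen, and the two are joined by a triple bond.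

The drawn product shows which end goes where: C2 is bonded to C3, and C7 is bonded to O8. Two bonds form, C3-C2 and O8-C7, and they close a ring of five atoms: C3, S6, O8, C7 and C2. C3-S6 drops to a single bond. In the ring as drawn, C2-C7 is a double bond, with the bromine still on C2 and the hydrogen still on C7. S6 is now bonded to C3 and O8 only, and the drawn product carries no formal charges on S6 or O8. C3 keeps its hydrogen and its para-chlorophenyl group and has C2 as a fourth neighbour, so it is a stereocentre in the product as drawn.

The structures fix these atoms and their connections. They leave open how the path runs between its two ends. The level is B3LYP-D3(BJ)/def2-SVP in the gas phase and the energies are given in electronic energy, unless something else is named; a barrier is counted from the complex of the two partners. Further, the bond orders are of Wiberg's kind, in the IAO basis.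

Look now at the pairs C3 and C2, and O8 and C7, which the new bonds join. 1% into the stretch of the path in which the bonds change, the electronic energy at B3LYP-D3(BJ)/def2-SVP in the gas phase stands at 8.6 kcal/mol above the complex of the two partners; C3-C2 is 2.70 Å long (bond order 0.06), O8-C7 is 2.43 Å long (0.08).

Where on this stretch does the transition state lie? The transition state comes at 34% of the stretch of the path in which the bonds change, and judged by how far the bond changes have come, the transition state is early. How high does it stand? The calculation gives a 16.5 kcal/mol barrier in electronic energy above the complex of the two partners at B3LYP-D3(BJ)/def2-SVP in the gas phase. Beside it stands a 23.2 kcal/mol barrier in electronic energy above the complex of the two partners at ωB97M-V/def2-TZVP//B3LYP-D3(BJ)/def2-SVP in the gas phase.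

Do C3-C2 and O8-C7 change together, or does one bond go ahead of the other? Along the path C3-C2 and O8-C7 change together, and C3-C2 and O8-C7 are about equally far along at the transition state.

C3-C2 and O8-C7 remain the bonds to read at the next point. 49% into the stretch of the path in which the bonds change, the electronic energy at B3LYP-D3(BJ)/def2-SVP in the gas phase stands at 12.7 kcal/mol above the complex of the two partners; C3-C2 is 2.15 Å long (bond order 0.48), O8-C7 is 1.94 Å long (0.53).

At 49% of that stretch the path is not yet at its end: the energy there lies 71.8 kcal/mol above the minimum at the product end of the path. The step has a reaction energy in electronic energy between the minima at the two ends of the path at B3LYP-D3(BJ)/def2-SVP in the gas phase that comes to -59.1 kcal/mol. The def2-SVP basis is too small for the bonds of oxidised sulfur. B3LYP-D3(BJ)/def2-SVP puts this step's reaction energy too low: on the same geometries ωB97M-V/def2-TZVP gives -52.3 kcal/mol.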